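What did the forecaster have in front of it, and what was kept back? It had two drawn molecules, the list of bonds that change, and the question. It had no geometry, no energy and no bond order. The whole step is `Fc1ccc([C:1]#[N+:2][O-:8])cc1.C[C:3](Br)=[CH2:4]>>C[C@:3]1(Br)[C:1](c2ccc(F)cc2)=[N:2][O:8][CH2:4]1`. To fix the names, partner A is `[O-:8][N+:2]#[C:1]c1ccc(F)cc1`, which bears C1, N2 and O8, and partner B is `[CH2:4]=[C:3](C)Br`, which bears C3 and C4.

The drawing alone says this. In partner A a carbon, a nitrogen and an oxygen stand in a row, the nitrogen with a formal positive charge and the oxygen with a formal negative one, and the carbon end carries the ring with the fluorine atom. Partner B is an alkene. C3 bears a methyl group and a bromine atom, while C4 is a plain methylene end. C1-C3 forms and O8-C4 forms, and the product `C[C@@:3]1(Br)[CH2:4][O:8][N:2]=[C:1]1c1ccc(F)cc1` holds a ring of five atoms. In it C3 has four neighbours that are not hydrogen.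

How did the forecaster go from there to its guesses? The forecaster reasoned that both new bonds would be made in a single transition state. It expected the two substituents on C3 and the aryl group on C1 to get in each other's way, and that this would push the barrier up somewhat. It also thought that the aryl group would stabilise partner A a little, which should add slightly to the barrier. The forecaster judged the alkene to be electronically unbiased enough that the cycloaddition should stay an ordinary one with a moderately low barrier. On the geometry, the forecaster expected an early transition state with both forming bonds still long. It reasoned that the bromine atom would draw density away from C3 and leave C4 the more nucleophilic end, so that the oxygen would lead. The carbon-carbon contact should therefore be the longer of the two.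

What has to be known first? The distances at the saddle point, where the reacting atoms form a ring of five atoms. The optimised structure has a C1-C3 distance of 2.22 Å at the transition state; at the other end stands a C1-C3 distance of 1.51 Å at the product end of the path. On this contact, the blind forecast of 2.30 Å for C1-C3 at the transition state came out 0.08 Å too long, which counts as a hit. What of the oxygen end? Here the saddle point shows an O8-C4 distance of 2.18 Å, against an O8-C4 distance of 1.43 Å at the product end of the path. The blind forecast of 2.20 Å for O8-C4 at the transition state came out 0.02 Å too long, which counts as a hit.

A distance does not say how much of a bond is there, and for that a definition is needed: the charges are IAO charges and the bond orders are of Wiberg's kind, in the IAO basis, at B3LYP-D3(BJ)/def2-SVP. By that measure, the bond order of C1-C3 at the transition state, 0.30, and that of O8-C4, 0.29, are about the same. The bonds that already existed can be asked the same thing. The alkene carries a bond order of 1.59 for C3-C4 at the transition state, and inside partner A the computed values are a bond order of 2.07 for C1-N2 and a bond order of 1.38 for O8-N2. How much of the change is that? The two forming bonds have made 30% of their change in bond order on average. Where the saddle point lies on the path: the blind forecast that the transition state would be early holds: this is an early transition state.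

Does charge pass from one partner to the other? The calculation finds a net charge of -0.01 e on partner A at the transition state and a net charge of 0.01 e on partner B at the transition state.

Only now does the question of height come up, and it needs a convention: energies are given in electronic energy at ωB97M-V/def2-TZVP//B3LYP-D3(BJ)/def2-SVP in the gas phase, unless something else is named, and a barrier is counted from the separated molecules. What must each partner pay to reach its shape at the saddle point? The electronic distortion energy of partner A at B3LYP-D3(BJ)/def2-SVP in the gas phase, 21.6 kcal/mol, is larger than that of partner B, 8.4 kcal/mol. What comes back from their contact is an electronic interaction energy of -17.6 kcal/mol between the two distorted partners at the transition state at B3LYP-D3(BJ)/def2-SVP in the gas phase. For the bookkeeping, the 21.6 kcal/mol of electronic energy to distort partner A, the 8.4 kcal/mol of electronic energy to distort partner B and the electronic interaction energy of -17.6 kcal/mol between them add up to the barrier of 12.4 kcal/mol in electronic energy above the separated molecules at B3LYP-D3(BJ)/def2-SVP in the gas phase. Where does the path end? The ring closure comes with a reaction energy in electronic energy between the separate, relaxed molecules of the two sides at ωB97M-V/def2-TZVP//B3LYP-D3(BJ)/def2-SVP in the gas phase that comes to -47.4 kcal/mol. Last comes the height that was asked for, and the calculation gives a barrier of 16.4 kcal/mol in electronic energy above the separated molecules at ωB97M-V/def2-TZVP//B3LYP-D3(BJ)/def2-SVP in the gas phase. As to that figure, the blind forecast of 14.5 kcal/mol for the barrier in electronic energy above the separated molecules at ωB97M-V/def2-TZVP//B3LYP-D3(BJ)/def2-SVP in the gas phase came out 1.9 kcal/mol too low, which counts as a hit.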